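In `C/[N+:7]([O-:8])=[CH:5]/C1CC1.N#CC[C:4]#[CH:3]>>C[N:7]1[O:8][CH:3]=[C:4](CC#N)[C@@H:5]1C1CC1` two new bonds have to be made: C5-C4 and O8-C3. No drawn bond is cut outright. C5-N7, double on the left, drops to a single bond, and C4-C3, triple on the left, becomes a double bond.

Which atoms carry what? C5 bears the cyclopropyl group and N7 the methyl group. C4 bears the cyanomethyl group, and C3 bears only a hydrogen. In the product, N7, O8, C3, C4 and C5 stand in a ring of five atoms, and the double bond of that ring lies between C3 and C4.

The step drawn here, read from left to right, is a 1,3-dipolar cycloaddition of a nitrone to an alkyne.

The structures tell us which atoms meet, and they leave the energies open. At the saddle point the reacting atoms form a ring of five atoms. The saddle point and the minima on both sides were optimised at B3LYP-D3(BJ)/def2-SVP, and every other level in this text is a single point on those structures. How high is the saddle point, and what is the energy of the whole step?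

Here the level is B3LYP-D3(BJ)/def2-SVP in the gas phase, energies are told in electronic energy and a barrier is measured from the separated molecules, save where something else is named. The calculation finds a barrier that comes to 5.9 kcal/mol in electronic energy above the separated molecules at B3LYP-D3(BJ)/def2-SVP in the gas phase. For the whole step it has a -52.5 kcal/mol reaction energy in electronic energy between the separate, relaxed molecules of the two sides at B3LYP-D3(BJ)/def2-SVP in the gas phase.

What do these two quantities come to when the basis set in the name changes and the rest of the name stays? The step now has a barrier that comes to 11.2 kcal/mol in electronic energy above the separated molecules at B3LYP-D3(BJ)/def2-TZVP//B3LYP-D3(BJ)/def2-SVP in the gas phase. Its overall balance is a -44.1 kcal/mol reaction energy in electronic energy between the separate, relaxed molecules of the two sides at B3LYP-D3(BJ)/def2-TZVP//B3LYP-D3(BJ)/def2-SVP in the gas phase. Going from B3LYP-D3(BJ)/def2-SVP to B3LYP-D3(BJ)/def2-TZVP//B3LYP-D3(BJ)/def2-SVP, in electronic energy in the gas phase, raises the barrier, counted from the separated molecules, by 5.3 kcal/mol.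

What of B3LYP/6-31G(d), whose name differs in both the functional's suffix and the basis set? This single point brings a barrier that comes to 14.4 kcal/mol in electronic energy above the separated molecules at B3LYP/6-31G(d)//B3LYP-D3(BJ)/def2-SVP in the gas phase. Beside it stands a -45.6 kcal/mol reaction energy in electronic energy between the separate, relaxed molecules of the two sides at B3LYP/6-31G(d)//B3LYP-D3(BJ)/def2-SVP in the gas phase. Going from B3LYP-D3(BJ)/def2-SVP to B3LYP/6-31G(d)//B3LYP-D3(BJ)/def2-SVP, in electronic energy in the gas phase, raises the barrier, counted from the separated molecules, by 8.5 kcal/mol.

One name remains, M06-2X/6-31G(d), and what does it give for the step? Here the calculation has a barrier that comes to 7.1 kcal/mol in electronic energy above the separated molecules at M06-2X/6-31G(d)//B3LYP-D3(BJ)/def2-SVP in the gas phase. The overall balance is a -57.7 kcal/mol reaction energy in electronic energy between the separate, relaxed molecules of the two sides at M06-2X/6-31G(d)//B3LYP-D3(BJ)/def2-SVP in the gas phase. Going from B3LYP-D3(BJ)/def2-SVP to M06-2X/6-31G(d)//B3LYP-D3(BJ)/def2-SVP, in electronic energy in the gas phase, raises the barrier, counted from the separated molecules, by 1.2 kcal/mol.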